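The exam question: in the step `N#CC(=O)[N:5]1[CH:6]=[CH:8][CH2:2]1>>N#CC(=O)/[N:5]=[CH:6]/[CH:8]=[CH2:2]`, which bonds change, how far have they come at the transition state, and how high is the barrier?

A carbonyl carbon bearing a cyano group stands on N5, and N5 sits in a four-membered ring with C6, C8 and C2. C6 and C8 share the ring's double bond and carry one hydrogen each. C2 carries two hydrogens and is bonded to N5 and C8. The step drawn here, read from left to right, is a ring opening of N-acyl-2-azetines to N-acyl-1-azadienes.

One bond breaks as drawn, N5-C2, and that opens the ring to the chain N5, C6, C8, C2. The acyl group stays on N5, and no atom leaves. In the drawn product N5-C6 rises to a double bond, C8-C2 rises to a double bond and C6-C8 drops to a single bond.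

Three questions are open. How far has N5-C2 stretched at the saddle point? How far have the three neighbouring bonds moved by then? What happens to the charge at the two ends of the breaking bond?

The charges are IAO charges and the bond orders are of Wiberg's kind, in the IAO basis, at B3LYP-D3(BJ)/def2-SVP. The optimised structures have N5-C2 measuring 1.48 Å at the reactant end of the path and N5-C2 measuring 2.06 Å at the transition state. The saddle point has N5-C2 with a bond order of 0.54, and N5-C2 has covered 48% of the way to its product bond order. Around the ring, the calculation shows N5-C6 with a bond order of 1.35, C8-C2 with a bond order of 1.32 and C6-C8 with a bond order of 1.53. On where this point lies between the two ends, the transition state is central. As for the course of the change, along the path the bonds change in one stage.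

Now the charges. The nitrogen end of the breaking bond shows a charge of -0.14 e on N5 at the reactant end of the path and a charge of -0.25 e on N5 at the transition state. The carbon end shows a charge of -0.12 e on C2 at the reactant end of the path and a charge of -0.08 e on C2 at the transition state.

How high is the climb to this saddle point, and where does the step end? For the energies, here the level is M06-2X/def2-TZVP//B3LYP-D3(BJ)/def2-SVP in the gas phase, energies are told in free energy (harmonic, 1 M) and a barrier is measured from the reactant at its lowest located minimum, save where something else is named. The step has a barrier of 36.9 kcal/mol at M06-2X/def2-TZVP//B3LYP-D3(BJ)/def2-SVP in the gas phase, in free energy (harmonic, 1 M), above the reactant at its lowest located minimum. It ends with a -10.4 kcal/mol reaction energy at M06-2X/def2-TZVP//B3LYP-D3(BJ)/def2-SVP in the gas phase, in free energy (harmonic, 1 M), between the reactant and the product, each at its lowest located minimum.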